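How high is the barrier of the step `COc1cccc([C:9]2=[C:1](Cl)[C@@H:5]3CC[C@H:8]2[C:2]3=[O:7])c1>>COc1cccc([C:9]2=[CH:8]CC[CH:5]=[C:1]2Cl)c1.[C-:2]#[O+:7]` at five levels of theory, and how does the number shift from level to level?

C5-C2 and C8-C2 have to break, and no bond forms between atoms that were apart. C2 is the carbonyl carbon that bridges C5 and C8, and it departs with O7. C2-O7, a double bond in the ketone, is a triple bond in carbon monoxide. In the six-membered ring that remains, made up of C1, C9, C8, two methylene carbons and C5, the one double bond of the reactant gives way to two: C1-C9 drops to a single bond, while C5-C1 and C9-C8 each rise to a double bond. C1 keeps its chlorine and C9 its methoxyphenyl group throughout. The step drawn here, read from left to right, is a cheletropic loss of carbon monoxide from a cyclic ketone to a diene.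

The saddle point and the minima on both sides were optimised at B3LYP-D3(BJ)/def2-SVP in the gas phase, and every other level is a single point on those geometries. Two questions stand open. What does the barrier come to at the level of the geometry? And what does each of the four other levels do to that number? Energies are given in electronic energy at B3LYP-D3(BJ)/def2-SVP in the gas phase, unless something else is named, and a barrier is counted from the reactant at its lowest located minimum.

The shifts come ahead of the barriers themselves. The first single point replaces both the basis set and the dispersion term of the geometry's level. Going from B3LYP-D3(BJ)/def2-SVP to B3LYP/6-31G(d)//B3LYP-D3(BJ)/def2-SVP, in electronic energy in the gas phase, moves the barrier, counted from the reactant at its lowest located minimum, by 1.0 kcal/mol, which counts as about the same. The next one restores the dispersion term on that same basis set. Going from B3LYP-D3(BJ)/def2-SVP to B3LYP-D3(BJ)/6-31G(d)//B3LYP-D3(BJ)/def2-SVP, in electronic energy in the gas phase, lowers the barrier, counted from the reactant at its lowest located minimum, by 1.8 kcal/mol. A change of functional on the basis set of the geometry comes third. Going from B3LYP-D3(BJ)/def2-SVP to PBE0-D3(BJ)/def2-SVP//B3LYP-D3(BJ)/def2-SVP, in electronic energy in the gas phase, raises the barrier, counted from the reactant at its lowest located minimum, by 6.8 kcal/mol. The last single point changes functional and basis set alike. Going from B3LYP-D3(BJ)/def2-SVP to ωB97M-V/def2-TZVP//B3LYP-D3(BJ)/def2-SVP, in electronic energy in the gas phase, raises the barrier, counted from the reactant at its lowest located minimum, by 2.1 kcal/mol.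

What barrier stands at each level, then? On the geometries optimised at B3LYP-D3(BJ)/def2-SVP, the saddle point's and those of the minima on both sides, the barrier in electronic energy above the reactant at its lowest located minimum in the gas phase comes to 37.1 kcal/mol at B3LYP-D3(BJ)/def2-SVP, 36.2 kcal/mol at B3LYP/6-31G(d), 35.3 kcal/mol at B3LYP-D3(BJ)/6-31G(d), 43.9 kcal/mol at PBE0-D3(BJ)/def2-SVP and 39.2 kcal/mol at ωB97M-V/def2-TZVP.

And the two sides of the step? Set the ketone against `COc1cccc(C2=CCCC=C2Cl)c1` and `[C-]#[O+]`, with the levels in the same order as the barriers. For the level of the geometry the calculation finds a 14.2 kcal/mol reaction energy in electronic energy between the separate, relaxed molecules of the two sides at B3LYP-D3(BJ)/def2-SVP in the gas phase. The first single point carries a 9.7 kcal/mol reaction energy in electronic energy between the separate, relaxed molecules of the two sides at B3LYP/6-31G(d)//B3LYP-D3(BJ)/def2-SVP in the gas phase. The second yields a 14.0 kcal/mol reaction energy in electronic energy between the separate, relaxed molecules of the two sides at B3LYP-D3(BJ)/6-31G(d)//B3LYP-D3(BJ)/def2-SVP in the gas phase. The third returns a 24.8 kcal/mol reaction energy in electronic energy between the separate, relaxed molecules of the two sides at PBE0-D3(BJ)/def2-SVP//B3LYP-D3(BJ)/def2-SVP in the gas phase. The fourth has a 9.7 kcal/mol reaction energy in electronic energy between the separate, relaxed molecules of the two sides at ωB97M-V/def2-TZVP//B3LYP-D3(BJ)/def2-SVP in the gas phase.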